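Look at the two reactants as drawn, `CC(C)(N)[NH:3][CH3:5]` and `[O:6]=[CH2:7]`. What sits on N3? A hydrogen, the methyl carbon C5, and a carbon that carries two methyl groups and a second amino group. The other reactant is the carbonyl compound, with O6 double-bonded to C7 and two hydrogens on C7. Now set the product beside them: `CC(C)(N)[NH:3][CH2:7][O:6][CH3:5]`. You can read the changes off directly. C7-N3 forms. C5-O6 forms. C5-N3 breaks. The bond C7-O6 drops to a single bond. The carbonyl unit thus stands, in the product, between the nitrogen and the methyl carbon that were bonded in the reactant.

What would you expect with no computer at hand? The forecaster reasoned that the alkyl group on N3 makes this nitrogen a good nucleophile toward C7. It reasoned that the carbonyl carbon is open to attack, so the new bond to nitrogen should be close to a full single bond at the saddle point. The methyl carbon was expected to sit between N3 and O6 with both of its bonds long and weak. The forecaster argued that the nitrogen is a poor leaving group and that the oxygen is only a partly made nucleophile, so the methyl shift should be costly. It thought that nothing in the structures offers real help, and it expected a high barrier.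

The RGD1 data set gives the saddle point and the energies: electronic energies at B3LYP-D3/TZVP in the gas phase, each side as the set optimised it, each molecule on its own. Ours, on the set's geometries, are the bond orders (Wiberg, IAO basis) and the IAO charges, at B3LYP-D3(BJ)/def2-SVP. The set assigned the saddle point to this reaction with a trained classifier, and it reports no path followed from it at a DFT level.

The reacting atoms N3, C7, O6 and C5 form a ring of four atoms at the saddle point. How long are its changing bonds? The optimised structure has C7-N3 at 1.50 Å and C5-O6 at 2.11 Å and C5-N3 at 2.10 Å at the transition state. For the bond to nitrogen, the forecast of 1.65 Å for C7-N3 was 0.15 Å too long, which counts as a hit. The forecast of 2.05 Å for C5-O6 was 0.06 Å too short, which counts as a hit.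

How far has each bond come? In terms of bond order, C7-N3 stands at 89% of its change in bond order, and C5-O6 stands at 45% of its change in bond order. For the breaking bond, C5-N3 stands at 56% of its change in bond order. Now the two forming bonds side by side: the blind forecast that C7-N3 would be further along than C5-O6 at the transition state holds: at the transition state, C7-N3 is further along than C5-O6. Where does that place the saddle point? This is a late transition state.

Only now the energies. How high is the climb? The calculation finds a barrier of 56.6 kcal/mol above the separate reactants. On that height, the blind forecast of 48.0 kcal/mol for the barrier was 8.6 kcal/mol too low. Comparing the two sides, you get a -14.8 kcal/mol reaction energy. The way back has a reverse barrier of 71.4 kcal/mol above the product.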